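The cyclopropyl member: `C1CC1[CH2:7][OH:4].C[C:9](C(F)(F)F)=[O:5]>>C1CC1[CH:7]=[O:4].C[C@H:9](C(F)(F)F)[OH:5]`. The 3,5-difluorophenyl member: `Fc1cc(F)cc([CH2:7][OH:4])c1.C[C:9](C(F)(F)F)=[O:5]>>Fc1cc(F)cc([CH:7]=[O:4])c1.C[C@@H:9](C(F)(F)F)[OH:5]`. One class holds both reactions shown: taken from left to right as drawn, either one is an uncatalysed transfer of two hydrogens from an alcohol to a carbonyl group.

Both members take the same ketone, `C[C:9](=[O:5])C(F)(F)F`, on the left-hand side, with C9 double-bonded to O5 and carrying a methyl and a trifluoromethyl group. Beside it stands a primary alcohol, `C1CC1[CH2:7][OH:4]` in the cyclopropyl member and `Fc1cc(F)cc([CH2:7][OH:4])c1` in the 3,5-difluorophenyl member, with O4 on C7, H4 on O4 and H7 on C7. The right-hand side of the cyclopropyl member holds the aldehyde `C1CC1[CH:7]=[O:4]` and the secondary alcohol `C[C@H:9](C(F)(F)F)[OH:5]`; that of the 3,5-difluorophenyl member holds the aldehyde `Fc1cc(F)cc([CH:7]=[O:4])c1` and the secondary alcohol `C[C@@H:9](C(F)(F)F)[OH:5]`. In both reactions the right-hand side has two bonds that the left-hand side lacks, H7-C9 and H4-O5, and two bonds of the left-hand side are gone, H7-C7 and O4-H4. C7-O4 rises to a double bond, and C9-O5 drops to a single bond. The one group changed from member to member is the group on C7: a cyclopropyl group in the cyclopropyl member, a 3,5-difluorophenyl group in the 3,5-difluorophenyl member. On both sides it stands directly on C7, an atom whose bonds change: on the alcohol carbon at the left, on the aldehyde carbon at the right. From C9 and O5 it is further off, in a separate molecule on each side.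

For both members the reaction energy is taken between the separate, relaxed molecules of the two sides, right-hand side less left-hand side; reactants and products keep the structures optimised at B3LYP-D3(BJ)/def2-SVP, at whichever level their energy is computed; the reaction energies compared are electronic ones, for the gas phase; lower means further towards the negative; at 1.0 kcal/mol or less apart, two reaction energies are too close to call. At B3LYP-D3(BJ)/def2-SVP, -8.5 kcal/mol is computed as the reaction energy of the cyclopropyl member, -7.9 kcal/mol as that of the 3,5-difluorophenyl member: too close to call, the difference being 0.6 kcal/mol. At ωB97M-V/def2-TZVP the reaction energy of the cyclopropyl member is -7.9 kcal/mol and that of the 3,5-difluorophenyl member -6.8 kcal/mol; the two differ by 1.1 kcal/mol, with the cyclopropyl member the lower. Run the 3,5-difluorophenyl member's reaction forwards and the cyclopropyl member's backwards, on paper: the energy of that exchange is the 3,5-difluorophenyl member's reaction energy less the cyclopropyl member's. From B3LYP-D3(BJ)/def2-SVP to ωB97M-V/def2-TZVP, +0.6 kcal/mol is the shift of the cyclopropyl member's reaction energy and +1.1 kcal/mol that of the 3,5-difluorophenyl member's; with its sign, the difference is +0.6 kcal/mol before and +1.1 kcal/mol after the change, 0.5 kcal/mol apart. In this class, where 249 pairs of 225 reactions are counted, signs aside, the median is 0.6 kcal/mol for a reaction energy's shift and 0.5 kcal/mol for a difference's change, and 1.2 kcal/mol bounds the change in eight pairs out of ten; 157 pairs can be ranked at B3LYP-D3(BJ)/def2-SVP, and at ωB97M-V/def2-TZVP the ranking is unchanged in 139, reversed in none and lost, as too close, in 18; the pairs counted for the class include this pair. If a further pair from the class is to be judged, take the difference at ωB97M-V/def2-TZVP to be its value at B3LYP-D3(BJ)/def2-SVP: within 1.2 kcal/mol of that value eight times out of ten; of the 157 ranked pairs the ranking survives in 139; single reaction energies are shifted more, but less than twice as much: 0.6 kcal/mol against 0.5 kcal/mol in the median; what is measured is the change of level, not the error of either level. Carried over unchanged, this pair's difference would be off by 0.5 kcal/mol, within the 1.2 kcal/mol allowed; and a ranking is possible at ωB97M-V/def2-TZVP (the cyclopropyl member lower) but not at B3LYP-D3(BJ)/def2-SVP.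

How often such an estimate holds was counted on some computed cases of the class; for further cases it may hold less often.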